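What could a forecaster see here, and what not? It saw the structures and was told which bonds change: `O=[C:6]1[C@@H:2]2[C@@H](c3ccsc3)C[C@@H:9]([CH:1]=[CH:7]2)[O:4]1>>O=[C:6]=[O:4].c1cc([C@H]2C[CH:9]=[CH:1][CH:7]=[CH:2]2)cs1`. As drawn, from left to right, this step is a retro-Diels-Alder loss of carbon dioxide from the bicyclic adduct of a 2-pyrone and an alkene.

Read from the drawing, the bicycle has three bridges between C2 and C9. One bridge is the lactone unit of C6 and O4. Another is the double bond between C7 and C1. The third is a saturated two-carbon bridge, and its carbon next to C2 bears the thiophene ring. C2-C6 and C9-O4 break, and the lactone unit leaves as carbon dioxide. O4-C6 rises to a double bond. C2-C7 and C1-C9 each rise to a double bond, and C7-C1 drops to a single bond. What the drawing could not supply was any energy, any distance at the saddle point, or how far each bond had come there.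

The forecaster judged the two breaking bonds to be unequal. It reasoned that stretching C9-O4 would put negative charge on an oxygen that the carbonyl would stabilise, and that C9 would become allylic. The forecaster expected polar effects to favour the carbon-oxygen bond. It guessed a figure for C2-C6 and a longer one for C9-O4. The forecaster reasoned that two strong sigma bonds would be traded for one strong carbon-oxygen pi bond and some gain in conjugation. It expected that trade to give a barrier it could put a figure on. The forecaster also expected a central transition state. It reasoned that the forming linear carbon dioxide would keep the saddle point from coming very late.

Before any of this can be tested, the terms must be fixed: the level is PBE0-D3(BJ)/def2-TZVP//B3LYP-D3(BJ)/def2-SVP in the gas phase, the energies are given in electronic energy and a barrier is counted from the reactant at its lowest located minimum, unless something else is named. A barrier needs a real saddle point behind it, so is there one? The optimised structure has a single imaginary frequency of 506i cm-1. What separates the two ends of the step? Across the whole step the calculation finds a reaction energy that comes to -0.2 kcal/mol between the separate, relaxed molecules of the two sides, in electronic energy at PBE0-D3(BJ)/def2-TZVP//B3LYP-D3(BJ)/def2-SVP in the gas phase. And how high is the climb from the reactant? The calculation gives a 35.0 kcal/mol barrier above the reactant at its lowest located minimum, in electronic energy at PBE0-D3(BJ)/def2-TZVP//B3LYP-D3(BJ)/def2-SVP in the gas phase. The blind forecast of 35.0 kcal/mol for the barrier in electronic energy above the reactant at its lowest located minimum at PBE0-D3(BJ)/def2-TZVP//B3LYP-D3(BJ)/def2-SVP in the gas phase came out exactly right, which counts as a hit.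

One energy leaves the geometry open, so the distances come next. How far has the carbon-carbon bond stretched? The path starts from C2-C6 measuring 1.53 Å at the reactant end of the path, and the saddle point has C2-C6 measuring 1.77 Å at the transition state. The forecast of 2.08 Å for C2-C6 came out 0.31 Å too long. The same question goes to the carbon-oxygen bond. Its path starts from C9-O4 measuring 1.45 Å at the reactant end of the path, and the saddle point has C9-O4 measuring 2.20 Å at the transition state. The forecast of 2.25 Å for C9-O4 came out 0.05 Å too long, which counts as a hit.

Distances alone do not say how much bonding survives at that point. Charges are IAO charges and bond orders are Wiberg bond orders in the IAO basis, at B3LYP-D3(BJ)/def2-SVP. What remains of the breaking bonds? The saddle point carries a C2-C6 bond order of 0.60 at the transition state and a C9-O4 bond order of 0.26. And the other bonds of the ring? Here the saddle point carries a C2-C7 bond order of 1.27 and a C1-C9 bond order of 1.44, beside a C7-C1 bond order of 1.44. The departing unit has an O4-C6 bond order of 1.51. Which bond carries the motion across the saddle point? C2-C6 makes up 60% of the stretching of the two breaking bonds in the imaginary mode, and C9-O4 makes up 40% of the stretching of the two breaking bonds in the imaginary mode. How far has each breaking bond come? C2-C6 stands at 36% of its change in bond order at the transition state, and C9-O4 stands at 71% of its change in bond order. What does that make for the step as a whole? On average the two breaking bonds stand at 54% of their change in bond order. The blind forecast that the transition state would be central holds: this is a central transition state.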